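The groups on and next to the reacting atoms can be read straight from the drawing: `COC(=O)[C:5]1=[CH:9][C@@H:8]2[C@](C)(C=O)C[C@H:2]1[O:3][C:7]2=O>>COC(=O)[C:5]1=[CH:2]C[C@@](C)(C=O)[CH:8]=[CH:9]1.O=[C:7]=[O:3]`. The step drawn here, read from left to right, is a retro-Diels-Alder loss of carbon dioxide from the bicyclic adduct of a 2-pyrone and an alkene. The adduct has a six-membered carbon ring, bridged across C8 and C2 by a lactone unit. In that bridge, C7 carries the carbonyl oxygen and is bonded to C8, and O3 links C7 to C2. C8 bears one hydrogen and stands next to a quaternary ring carbon with a methyl group and a formyl group. C2 also bears one hydrogen, and a ring methylene joins it to that quaternary carbon. C5 carries the methyl ester group and is bonded to C2. Its double bond runs to C9, which bears one hydrogen and is bonded to C8.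

Two bonds break: C8-C7 and C2-O3. These are the two links between the bridge and the ring. O3-C7 rises to a double bond, and C7 leaves with its two oxygens as carbon dioxide, `O=C=O`. In the ring, C9-C5 drops to a single bond, while C8-C9 and C5-C2 each rise to a double bond. What is new in `COC(=O)[C:5]1=[CH:2]C[C@@](C)(C=O)[CH:8]=[CH:9]1` is a conjugated diene within the six-membered ring: C2, C8 and C9 are now alkene carbons with one hydrogen each, and C5 is an alkene carbon bearing the ester group.

Both barriers are electronic energies in the gas phase, counted from the reactant at its lowest located minimum, on geometries from B3LYP-D3(BJ)/def2-SVP. Between B3LYP/def2-SVP and B3LYP-D3(BJ)/def2-SVP this step's barrier moves by -0.3 kcal/mol: from 30.9 kcal/mol to 30.6 kcal/mol. Among the 244 steps of its class computed alike the median move is -0.3 kcal/mol; between -0.7 kcal/mol and +0.2 kcal/mol lie eight of ten: this step lies inside that span. The class's median move is small, -0.3 kcal/mol, so it is the allowance that counts; the barrier at B3LYP-D3(BJ)/def2-SVP of a next step computed alike is estimated by its barrier at B3LYP/def2-SVP with the class's median added, give or take 0.5 kcal/mol: in the class itself that held for eight of ten or more of the steps. If nothing is added, this step's barrier at B3LYP/def2-SVP is 0.3 kcal/mol off the one at B3LYP-D3(BJ)/def2-SVP; once the median is added the distance is 0.0 kcal/mol (the sum: 30.6 kcal/mol): within the allowance. This step is one of the 244 steps counted.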